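`CC[C:1](C)(C)[C:6](=O)[N:5]=[N+:4]=[N-:9]>>CC[C:1](C)(C)[N:5]=[C:6]=O.[N:4]#[N:9]`

`CC(=O)O[C:1](C)(C)[C:6](=O)[N:5]=[N+:4]=[N-:9]>>CC(=O)O[C:1](C)(C)[N:5]=[C:6]=O.[N:4]#[N:9]`

Taken from left to right as drawn, each of the two reactions is a Curtius rearrangement.

One group separates the two reactions: an ethyl group in the ethyl member, an acetoxy group in the acetoxy member. The left-hand side of each reaction holds one molecule, an acyl azide, in which the tertiary carbon C1 is bonded to the carbonyl carbon C6, and C6 to the azide chain of N5, N4 and N9. The right-hand side holds two molecules, an isocyanate and dinitrogen, the latter made up of N4 and N9. In both members the right-hand side has a new bond, C1-N5, and C1-C6 and N5-N4 break. C6-N5 rises to a double bond, and N4-N9 rises to a triple bond. In the isocyanate, N5 stands between C1 and C6, and C6 is bonded to N5 and the oxygen alone. The changed group sits on C1 on each side, directly on an atom whose bonds change. It is attached there through a methylene carbon in the ethyl member and through an ester oxygen in the acetoxy member.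

Structures are not part of the comparison: reactants and products are those optimised at B3LYP-D3(BJ)/def2-SVP for both levels; neither the kind of energy nor the medium changes: each number is an electronic reaction energy in the gas phase; one definition serves both members: right-hand side less left-hand side, taken between the separate, relaxed molecules of the two sides; lower means more negative or less positive, and a lower member is named only where the two differ by more than 1.0 kcal/mol.

The ethyl member's reaction energy at M06-2X/def2-TZVP amounts to -54.7 kcal/mol, the acetoxy member's to -55.7 kcal/mol: too close to call, the difference being 1.0 kcal/mol.

At ωB97M-V/def2-TZVP the ethyl member shows a reaction energy of -55.2 kcal/mol, the acetoxy member one of -56.3 kcal/mol: the acetoxy member is lower in reaction energy by 1.1 kcal/mol.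

The difference, the acetoxy member's reaction energy less the ethyl member's, is what a formal exchange would cost or give: the acetoxy member's reaction forwards together with the ethyl member's backwards.

The ethyl member's reaction energy shifts by -0.5 kcal/mol between M06-2X/def2-TZVP and ωB97M-V/def2-TZVP; the acetoxy member's shifts by -0.6 kcal/mol; that takes the difference from -1.0 kcal/mol to -1.1 kcal/mol: a change of 0.1 kcal/mol.

For this class the count runs over 297 pairs, which draw on 203 reactions: one reaction energy shifts by 0.2 kcal/mol and a pair's difference by 0.1 kcal/mol (median sizes); in eight pairs out of ten the difference changes by 0.3 kcal/mol at most; for the 143 pairs that can be ranked at M06-2X/def2-TZVP, the ranking at ωB97M-V/def2-TZVP is the same in 138, reversed in none and too close to call in 5; this pair was itself counted for the class.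

If a further pair from the class is to be judged, the difference at ωB97M-V/def2-TZVP can be put equal to the one at M06-2X/def2-TZVP, a rule that is off by 0.3 kcal/mol or less eight times out of ten; the ranking is kept in 138 of 143 ranked pairs; for a single reaction energy the median shift is 0.2 kcal/mol: at least twice a difference's 0.1 kcal/mol; the counts compare one setting with the other and give no verdict on either level.

In this pair the difference changes by 0.1 kcal/mol, within the rule's 0.3 kcal/mol; at M06-2X/def2-TZVP no lower member can be named, while at ωB97M-V/def2-TZVP the acetoxy member lies lower.

How often such an estimate holds was counted on some computed cases of the class; for further cases it may hold less often.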